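The ring in which the bonds change holds six atoms at the saddle point of `C/[CH:2]=[CH:9]/[CH2:7][CH2:6]/[CH:1]=[CH:4]/c1ccccc1Cl>>C[C@H:2]([CH:9]=[CH2:7])[C@@H:4](c1ccccc1Cl)[CH:1]=[CH2:6]`. Read around that ring, the atoms run C2, C9, C7, C6, C1, C4 and back to C2.

In the drawn reactant, C2 carries the methyl group and is double-bonded to C9. C4 carries the chlorophenyl group and is double-bonded to C1. C9 is joined to C7, C1 is joined to C6, and the two methylene carbons C7 and C6 are joined to each other, which links the two alkene units into one open chain. In the drawn product, the carbons that bear the methyl and chlorophenyl groups are bonded to each other, and each of them carries a terminal alkene. C2-C4 forms and C7-C6 breaks. C9-C7 rises to a double bond, and so does C6-C1. C2-C9 drops to a single bond, and so does C1-C4. As drawn, from left to right, this step is a Cope rearrangement.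

The saddle point and the minima on both sides were optimised at B3LYP-D3(BJ)/def2-SVP. The levels M06-2X/6-31G(d), ωB97X-D/def2-SVP and ωB97X-D/def2-TZVP enter as single points on those geometries. How high does the saddle point stand above the reactant? How far does that height depend on the level chosen? What becomes of the reaction energy?

The setting, unless another is named: electronic energy, B3LYP-D3(BJ)/def2-SVP, the gas phase, with a barrier measured from the reactant at its lowest located minimum. The transition state computed for this step is a boat. For the first of the single points, in electronic energy in the gas phase, the change from B3LYP-D3(BJ)/def2-SVP to M06-2X/6-31G(d)//B3LYP-D3(BJ)/def2-SVP raises the barrier, counted from the reactant at its lowest located minimum, by 8.4 kcal/mol. For the second, in electronic energy in the gas phase, the change from B3LYP-D3(BJ)/def2-SVP to ωB97X-D/def2-SVP//B3LYP-D3(BJ)/def2-SVP raises the barrier, counted from the reactant at its lowest located minimum, by 9.6 kcal/mol. For the third, in electronic energy in the gas phase, the change from B3LYP-D3(BJ)/def2-SVP to ωB97X-D/def2-TZVP//B3LYP-D3(BJ)/def2-SVP raises the barrier, counted from the reactant at its lowest located minimum, by 9.0 kcal/mol.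

Now the barriers themselves, in the same order of levels. The barrier in electronic energy above the reactant at its lowest located minimum in the gas phase, always with the saddle point and the minima on both sides as optimised at B3LYP-D3(BJ)/def2-SVP, comes to 38.0 kcal/mol at B3LYP-D3(BJ)/def2-SVP, 46.4 kcal/mol at M06-2X/6-31G(d), 47.6 kcal/mol at ωB97X-D/def2-SVP and 47.0 kcal/mol at ωB97X-D/def2-TZVP.

The reaction energies come in that order too. The calculation assigns the step a reaction energy of 7.2 kcal/mol between the reactant and the product, each at its lowest located minimum, in electronic energy at B3LYP-D3(BJ)/def2-SVP in the gas phase. Next comes a reaction energy of 7.5 kcal/mol between the reactant and the product, each at its lowest located minimum, in electronic energy at M06-2X/6-31G(d)//B3LYP-D3(BJ)/def2-SVP in the gas phase. Then comes a reaction energy of 6.6 kcal/mol between the reactant and the product, each at its lowest located minimum, in electronic energy at ωB97X-D/def2-SVP//B3LYP-D3(BJ)/def2-SVP in the gas phase. The last entry is a reaction energy of 7.0 kcal/mol between the reactant and the product, each at its lowest located minimum, in electronic energy at ωB97X-D/def2-TZVP//B3LYP-D3(BJ)/def2-SVP in the gas phase.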